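The question is which bonds change in the step `NC(=O)[c:3]1[c:1]([O:9][CH2:4][CH:8]=[CH2:11])cc[cH:5][cH:2]1>>NC(=O)[C@:3]1([CH2:11][CH:8]=[CH2:4])[C:1](=[O:9])C=C[CH:5]=[CH:2]1` and how high its barrier stands. The bond to make is C3-C11 and the bond to break is O9-C4. In the reactant, a six-membered carbon ring carries two substituents on neighbouring atoms: C3 bears the carboxamide group and C1 bears O9. O9 in turn holds an allyl chain through its methylene carbon C4; C8 is the middle carbon, and C11 is the terminal carbon of the double bond C8-C11. The chain changes both its point of attachment and its end: it is held by C4 at O9 in the reactant and by C11 at C3 in the product. The double bond of the chain changes place: C8-C11 drops to a single bond and C4-C8 rises to a double bond. On the ring side, C1-O9 rises to a double bond and C3-C1 drops to a single bond. C1 is now a ketone carbon. C2-C3 drops to a single bond as well, and C5-C2 rises to a double bond. The ring stays six-membered in the product `[CH2:4]=[CH:8][CH2:11][C@:3]1(C(N)=O)[CH:2]=[CH:5]C=C[C:1]1=[O:9]`: C3 is now a quaternary carbon holding the carboxamide group, the allyl chain, C1 and C2, and the four ring carbons other than C1 and C3 carry two double bonds. The carboxamide group stays on C3 throughout, and no hydrogen changes its atom. At the saddle point, C3, C1, O9, C4, C8 and C11 form a ring of six atoms in a chair shape, and C2 and C5 lie outside it.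

No structure was relaxed in a solvent: each number there rests on single points at the gas-phase geometries and is set against the gas phase; energies are electronic, at B3LYP-D3(BJ)/def2-SVP, the barrier counted from the minimum at the reactant end of the path; 0.5 kcal/mol or less counts as about the same. For this rearrangement the calculation finds a barrier of 27.3 kcal/mol in the gas phase. For acetonitrile, the conductor-like model leaves the barrier unchanged to the tenth of a kcal/mol; SMD raises it by 0.3 kcal/mol: both count as about the same as in the gas phase. For toluene, the conductor-like model lowers the barrier by 0.1 kcal/mol; SMD raises it by 0.2 kcal/mol: both count as about the same as in the gas phase. In the conductor-like model the barrier comes out about the same in acetonitrile and in toluene: 0.1 kcal/mol apart. By charge is meant the IAO charge. The labelled atoms are, as drawn, the ether oxygen O9, the chain carbons C4, C8 and C11, and the ring carbons C1, C2, C3 and C5, and the bonds that change at them are C3-C11, which forms, O9-C4, which breaks, C1-O9, C4-C8 and C5-C2, which rise to double bonds, and C3-C1, C2-C3 and C8-C11, which drop to single bonds. Signs aside, the labelled atoms bear 0.22 e more charge at the transition state than at the reactant end of the path. Take 100 steps computed alike whose labelled atoms bear over 0.10 e more charge, signs aside, at the transition state: acetonitrile in the conductor-like model lowers the barrier in 71 of them, leaves it about the same in 20 and raises it in 9; this step is among the 20 with about the same barrier; in SMD acetonitrile leaves this step's barrier about the same.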